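In `CC(C)O[C:4]1=[CH:8][S:5][C:2](C)(C)[CH:6]=[CH:1]1>>CC(C)O/[C:4]([CH:8]=[S:5])=[CH:1]/[CH:6]=[C:2](C)C`, one bond is drawn as breaking, S5-C2, and none is drawn as forming. The ring runs S5, C2, C6, C1, C4, C8 and back to S5; the isopropoxy group stands on C4, and two methyl groups stand on C2. Reading the two drawings bond by bond, S5-C8 rises to a double bond, C2-C6 rises to a double bond, and C1-C4 rises to a double bond. C6-C1 drops to a single bond, and C4-C8 drops to a single bond. The step drawn here, read from left to right, is a six-electron ring opening of a 2H-thiopyran, in which the bond from sulfur to the saturated ring carbon breaks, to an open-chain thiocarbonyl compound with a cis middle double bond.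

How high is the saddle point of this opening? How far does that height move with the kind of energy quoted, and how far with the level of theory?

Throughout, unless something else is named, an energy here is an electronic energy at ωB97M-V/def2-TZVP on geometries from B3LYP-D3(BJ)/def2-SVP in the gas phase and a barrier is counted from the reactant at its lowest located minimum. On that footing, the opening of the ring meets a barrier of 34.0 kcal/mol above the reactant at its lowest located minimum, in electronic energy at ωB97M-V/def2-TZVP//B3LYP-D3(BJ)/def2-SVP in the gas phase. The next kind of energy brings a barrier of 32.4 kcal/mol above the reactant at its lowest located minimum, in electronic energy with zero-point energy at ωB97M-V/def2-TZVP//B3LYP-D3(BJ)/def2-SVP in the gas phase. The enthalpy of activation is the enthalpy of the saddle point minus the enthalpy of the reactant. For this ring opening, the calculation has a barrier of 32.5 kcal/mol above the reactant at its lowest located minimum, in enthalpy at ωB97M-V/def2-TZVP//B3LYP-D3(BJ)/def2-SVP in the gas phase. Free energy then brings a barrier of 31.8 kcal/mol above the reactant at its lowest located minimum, in free energy (harmonic, 1 atm) at ωB97M-V/def2-TZVP//B3LYP-D3(BJ)/def2-SVP in the gas phase. Changing the treatment of the low modes brings a barrier of 32.0 kcal/mol above the reactant at its lowest located minimum, in free energy (low modes after Grimme, 1 atm) at ωB97M-V/def2-TZVP//B3LYP-D3(BJ)/def2-SVP in the gas phase. Changing the standard state brings a barrier of 31.8 kcal/mol above the reactant at its lowest located minimum, in free energy (harmonic, 1 M) at ωB97M-V/def2-TZVP//B3LYP-D3(BJ)/def2-SVP in the gas phase. With the low modes treated in the same way as before, the change of standard state brings a barrier of 32.0 kcal/mol above the reactant at its lowest located minimum, in free energy (low modes after Grimme, 1 M) at ωB97M-V/def2-TZVP//B3LYP-D3(BJ)/def2-SVP in the gas phase.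

The same ladder can be read at the level of the geometries themselves. There, going from electronic energy to electronic energy with zero-point energy at B3LYP-D3(BJ)/def2-SVP in the gas phase lowers the barrier, counted from the reactant at its lowest located minimum, by 1.6 kcal/mol. For the enthalpy, going from electronic energy to enthalpy at B3LYP-D3(BJ)/def2-SVP in the gas phase lowers the barrier, counted from the reactant at its lowest located minimum, by 1.5 kcal/mol. For the free energy, going from electronic energy to free energy (low modes after Grimme, 1 atm) at B3LYP-D3(BJ)/def2-SVP in the gas phase lowers the barrier, counted from the reactant at its lowest located minimum, by 2.0 kcal/mol.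

What does the level of theory do to the same saddle point? One set of structures, the saddle point and the minima on both sides as optimised at B3LYP-D3(BJ)/def2-SVP, gives a barrier in electronic energy above the reactant at its lowest located minimum in the gas phase of 25.1 kcal/mol at B3LYP-D3(BJ)/def2-SVP, 25.5 kcal/mol at B3LYP-D3(BJ)/def2-TZVP, 30.0 kcal/mol at PBE0-D3(BJ)/def2-TZVP, 31.5 kcal/mol at ωB97X-D/def2-SVP and 34.0 kcal/mol at ωB97M-V/def2-TZVP. Set against the level of the geometries, from B3LYP-D3(BJ)/def2-SVP to B3LYP-D3(BJ)/def2-TZVP//B3LYP-D3(BJ)/def2-SVP the barrier, counted from the reactant at its lowest located minimum, moves by 0.4 kcal/mol: the two values count as about the same; both barriers are in electronic energy in the gas phase. With the same reference, from B3LYP-D3(BJ)/def2-SVP to PBE0-D3(BJ)/def2-TZVP//B3LYP-D3(BJ)/def2-SVP the barrier, counted from the reactant at its lowest located minimum, rises by 4.9 kcal/mol; both barriers are in electronic energy in the gas phase. Likewise, from B3LYP-D3(BJ)/def2-SVP to ωB97X-D/def2-SVP//B3LYP-D3(BJ)/def2-SVP the barrier, counted from the reactant at its lowest located minimum, rises by 6.4 kcal/mol; both barriers are in electronic energy in the gas phase.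

Where does the step lead? The opening shows a reaction energy that comes to 16.9 kcal/mol between the minima at the two ends of the path, in electronic energy at B3LYP-D3(BJ)/def2-SVP in the gas phase. It also shows a reaction energy that comes to 23.6 kcal/mol between the minima at the two ends of the path, in electronic energy at ωB97M-V/def2-TZVP//B3LYP-D3(BJ)/def2-SVP in the gas phase.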